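Study notes on one saddle point, for when I come back to this. Bonds to make and break: in `C/[C:4]([CH3:10])=[CH:2]/[CH-:7][N+:8]#[C:9]c1c(F)c(F)c(F)c(F)c1F>>C[C:4](=[CH2:10])/[CH:2]=[CH:7]\[N:8]=[CH:9]\c1c(F)c(F)c(F)c(F)c1F`, H10-C9 forms and H10-C10 breaks. The step drawn here, read from left to right, is a [1,6] shift of hydrogen from a methyl group, cis to the dipole on the far carbon of the vinyl group, to the nitrile carbon of a C-vinyl nitrile ylide, giving a 2-azatriene.

Reading the left side of the drawing: C10 is a methyl carbon on C4, and C4 carries a second methyl group. C4 is double-bonded to C2, and C2 carries C7, the carbon with the formal negative charge. C7 is attached to N8, which has the formal positive charge and a triple bond to C9. C9 bears the pentafluorophenyl ring. So H10 travels from one end of the chain to the other. On the right side the formal charges are gone and C9 carries the former H10. C10-C4 rises to a double bond, C4-C2 drops to a single bond, C2-C7 rises to a double bond, and N8-C9 drops from a triple to a double bond.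

Questions to keep in mind. How high is the climb for that transfer? Where does the figure go when the bare electronic energy gives way to other kinds of energy? What do other methods give on the same geometries? And where does the step end up?

Throughout these notes, unless something else is named, barriers are counted from the reactant at its lowest located minimum and given in electronic energy, in the gas phase, at ωB97M-V/def2-TZVP//B3LYP-D3(BJ)/def2-SVP. The transfer of H10 costs a barrier of 15.9 kcal/mol in electronic energy above the reactant at its lowest located minimum at ωB97M-V/def2-TZVP//B3LYP-D3(BJ)/def2-SVP in the gas phase.

Now up the ladder of energy kinds. Zero-point energy is the vibrational energy that a molecule retains even at absolute zero. With that term included, the step has a barrier of 13.7 kcal/mol in electronic energy with zero-point energy above the reactant at its lowest located minimum at ωB97M-V/def2-TZVP//B3LYP-D3(BJ)/def2-SVP in the gas phase. As a shift, going from electronic energy to electronic energy with zero-point energy at B3LYP-D3(BJ)/def2-SVP in the gas phase lowers the barrier, counted from the reactant at its lowest located minimum, by 2.2 kcal/mol. Enthalpy is the next rung, and there the step has a barrier of 12.8 kcal/mol in enthalpy above the reactant at its lowest located minimum at ωB97M-V/def2-TZVP//B3LYP-D3(BJ)/def2-SVP in the gas phase. As a shift, going from electronic energy to enthalpy at B3LYP-D3(BJ)/def2-SVP in the gas phase lowers the barrier, counted from the reactant at its lowest located minimum, by 3.1 kcal/mol.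

Free energy comes next, and the saddle point stands at a barrier of 15.5 kcal/mol in free energy (harmonic, 1 atm) above the reactant at its lowest located minimum at ωB97M-V/def2-TZVP//B3LYP-D3(BJ)/def2-SVP in the gas phase. For the shift, going from electronic energy to free energy (harmonic, 1 atm) at B3LYP-D3(BJ)/def2-SVP in the gas phase moves the barrier, counted from the reactant at its lowest located minimum, by 0.4 kcal/mol: the two values count as about the same. Treating the low modes after Grimme gives a barrier of 14.9 kcal/mol in free energy (low modes after Grimme, 1 atm) above the reactant at its lowest located minimum at ωB97M-V/def2-TZVP//B3LYP-D3(BJ)/def2-SVP in the gas phase. Moving to the other standard state, the harmonic treatment gives a barrier of 15.5 kcal/mol in free energy (harmonic, 1 M) above the reactant at its lowest located minimum at ωB97M-V/def2-TZVP//B3LYP-D3(BJ)/def2-SVP in the gas phase. Its shift reads the same way: going from electronic energy to free energy (harmonic, 1 M) at B3LYP-D3(BJ)/def2-SVP in the gas phase moves the barrier, counted from the reactant at its lowest located minimum, by 0.4 kcal/mol: the two values count as about the same. The low-mode treatment in that standard state gives a barrier of 14.9 kcal/mol in free energy (low modes after Grimme, 1 M) above the reactant at its lowest located minimum at ωB97M-V/def2-TZVP//B3LYP-D3(BJ)/def2-SVP in the gas phase.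

Back to bare electronic energy, with the geometries held and the method swapped. Side by side, the barrier in electronic energy above the reactant at its lowest located minimum in the gas phase, always with the saddle point and the minima on both sides as optimised at B3LYP-D3(BJ)/def2-SVP, comes to 13.1 kcal/mol at B3LYP-D3(BJ)/def2-SVP, 13.2 kcal/mol at B3LYP-D3(BJ)/6-31G(d), 12.8 kcal/mol at PBE0-D3(BJ)/def2-TZVP, 15.5 kcal/mol at ωB97X-D/def2-TZVP and 15.9 kcal/mol at ωB97M-V/def2-TZVP. Taking the shifts one at a time, going from B3LYP-D3(BJ)/def2-SVP to B3LYP-D3(BJ)/6-31G(d)//B3LYP-D3(BJ)/def2-SVP, in electronic energy in the gas phase, moves the barrier, counted from the reactant at its lowest located minimum, by 0.1 kcal/mol: the two values count as about the same. Next, going from B3LYP-D3(BJ)/def2-SVP to PBE0-D3(BJ)/def2-TZVP//B3LYP-D3(BJ)/def2-SVP, in electronic energy in the gas phase, moves the barrier, counted from the reactant at its lowest located minimum, by 0.3 kcal/mol: the two values count as about the same. And going from B3LYP-D3(BJ)/def2-SVP to ωB97X-D/def2-TZVP//B3LYP-D3(BJ)/def2-SVP, in electronic energy in the gas phase, raises the barrier, counted from the reactant at its lowest located minimum, by 2.4 kcal/mol.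

Last, the far end of the path. The step ends with a -16.6 kcal/mol reaction energy in electronic energy between the minima at the two ends of the path at B3LYP-D3(BJ)/def2-SVP in the gas phase. It also ends with a -22.0 kcal/mol reaction energy in electronic energy between the minima at the two ends of the path at ωB97M-V/def2-TZVP//B3LYP-D3(BJ)/def2-SVP in the gas phase.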